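Which of the numbers quoted for this step is the barrier?

Look at the bonds that change in the step as drawn, `C1(CC[N:9](Cc2ccc(OCC(=O)NO)cc2F)CC=1)c1c[nH]c2ccc(C)cc12.[CH3:1][Br:3]>>Cc1ccc2[nH]cc(C3=CC[N@@+:9](Cc4ccc(OCC(=O)NO)cc4F)([CH3:1])CC3)c2c1.[Br-:3]`: N9-C1 forms and C1-Br3 breaks. In the reactants N9 has three carbon neighbours and no hydrogen, and C1 is the carbon of the bromomethane, bonded to Br3. In the products N9 has four carbon neighbours and a positive formal charge, and Br3 is a bromide anion. The drawing shows a substitution of halide by a tertiary amine.

Two things stay open. Which kind of energy do we quote for the saddle point, and from which zero do we count it? Each choice gives the same saddle point another number, and each of those numbers is correct.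

Let us fix one setting: energies are gas-phase electronic energy, counted from the isolated molecules, where nothing else is named. A neural network potential named OrbMol v2 gave both geometries and energies. Here the step has a 20.0 kcal/mol barrier above the separate molecules, in electronic energy. The path was traced from one starting conformer.

Now change the kind of energy, leaving the bare electronic energy for free energy. Low modes after Grimme means that each vibration's entropy lies between that of a harmonic oscillator and that of a free rotor, and the softer the vibration, the closer to the rotor, while zero-point energy and enthalpy stay harmonic. Free energy (Grimme's treatment of low modes, 1 atm and 298 K) instead of electronic energy lifts the barrier counted from the separate molecules by 13.8 kcal/mol. That gives the step a 33.8 kcal/mol barrier above the isolated molecules, in free energy.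

Next comes the zero. With two partners there are two places to count from: the separate molecules, or the two partners lying together as one unit. Take the second, and the same saddle point carries a 25.5 kcal/mol barrier above the two partners' complex, in electronic energy. The electronic barrier is 5.5 kcal/mol higher from the complex of the two partners than from the separate molecules. Beside these stands a 27.9 kcal/mol barrier above the two partners' complex, in free energy. The potential mimics ωB97M-V/def2-TZVPD.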